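Looking at `C/[N:9]=[N+:8](\C)[N-:7]c1ccc(Br)cc1.FC(F)(F)[C:3]#[CH:1]>>C[N:9]1[N:8](C)[N:7](c2ccc(Br)cc2)[C:3](C(F)(F)F)=[CH:1]1`, which bonds have to be made and broken, and how much does the barrier depend on the calculation?

Two bonds have to be made: N9-C1 and N7-C3. The step drawn here, read from left to right, is a 1,3-dipolar cycloaddition of an azimine to an alkyne. No bond has to be broken outright in the drawing: N9-N8 drops to a single bond, and C1-C3 drops from a triple bond to a double bond.

Let us take the two molecules one at a time. The azimine, `C/[N:9]=[N+:8](\C)[N-:7]c1ccc(Br)cc1`, is a chain of three nitrogen atoms. N9, at one end, bears a methyl group and is drawn with a double bond to the middle atom, N8. N8 bears another methyl group and the formal positive charge. N7, at the other end, bears the formal negative charge and a phenyl ring with bromine para to the nitrogen.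

The alkyne, `[CH:1]#[C:3]C(F)(F)F`, is a terminal one: C1 bears a hydrogen atom, and C3 bears a trifluoromethyl group. Each end of the nitrogen chain pairs with one alkyne carbon: N9 with C1, the carbon that bears hydrogen, and N7 with C3, the carbon that bears the trifluoromethyl group. At the saddle point the reacting atoms N9, N8, N7, C3 and C1 form a ring of five atoms.

The product, `C[N:9]1[CH:1]=[C:3](C(F)(F)F)[N:7](c2ccc(Br)cc2)[N:8]1C`, has a new five-membered ring of three nitrogen atoms and two carbon atoms, with no formal charges. In it N9 and N8 each bear a methyl group, N7 bears the bromophenyl ring, C3 bears the trifluoromethyl group and C1 bears its hydrogen.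

Geometries from B3LYP-D3(BJ)/def2-SVP; on them electronic energies in the gas phase, barriers from the separated molecules. Between B3LYP/def2-SVP and B3LYP-D3(BJ)/def2-SVP this step's barrier moves by -9.1 kcal/mol: from 16.7 kcal/mol to 7.6 kcal/mol. Over 279 steps of the class, computed alike, that change has a median of -8.8 kcal/mol; its middle eight tenths run from -10.2 kcal/mol to -7.5 kcal/mol: this step lies inside that span. What to allow for on a next step of this class computed alike: 1.4 kcal/mol around the barrier at B3LYP/def2-SVP with the class's median added, as in eight of ten or more of these steps. On this step itself 16.7 kcal/mol with the median added gives 7.9 kcal/mol, 0.3 kcal/mol from the 7.6 kcal/mol at B3LYP-D3(BJ)/def2-SVP: within that allowance; without the median added the miss is 9.1 kcal/mol; this step is one of the 279 steps counted.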